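`CC(=O)OCC[S:9]C.COC(=O)[CH2:2][Br:4]`

Sulfur S9 carries a methyl group and a two-carbon chain that ends in the oxygen of an acetyl ester. Carbon C2 is a methylene group bonded to Br4 and to the carbonyl carbon of a methyl ester. The reaction as drawn is `CC(=O)OCC[S:9]C.COC(=O)[CH2:2][Br:4]>>COC(=O)[CH2:2][S@+:9](C)CCOC(C)=O.[Br-:4]`. S9-C2 forms and C2-Br4 breaks in the same step. On the right of the arrow, S9 bears three carbons and a formal positive charge, and Br4 stands alone as bromide. As drawn, from left to right, this step is a bimolecular alkylation of a sulfide by an alkyl halide to a sulfonium salt.

From the structures one would expect S9 to attack C2 from the side opposite Br4. The forecaster reasoned that one saddle point would carry the reaction, with no intermediate on the way. It expected S9-C2 and C2-Br4 to change together, since neither bond should run clearly ahead of the other. It reasoned that neutral partners giving two ions should make the step near thermoneutral, and that this would put the transition state near the middle of the path. The ester carbonyl next to C2 should ease the transition state, and bromide should be a good leaving group. The neutral sulfur should be a soft nucleophile matched to a soft carbon, while the ester-bearing chain on S9 should weaken it slightly. From these features the forecaster guessed a figure for the barrier above the reactant complex.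

Now to the calculation. The level is B3LYP-D3(BJ)/ma-def2-SVP (with p functions on hydrogen) in a conductor-like polarizable continuum model of acetonitrile and the energies are given in electronic energy, unless something else is named; a barrier is counted from the complex of the two partners; the geometries were optimised in that medium too. The charges are IAO charges and the bond orders are of Wiberg's kind, in the IAO basis. The atoms to follow along the path are S9, C2 and Br4. 4% into the stretch of the path in which the bonds change, the electronic energy at B3LYP-D3(BJ)/ma-def2-SVP (with p functions on hydrogen) in a conductor-like polarizable continuum model of acetonitrile stands at 3.8 kcal/mol above the complex of the two partners; S9-C2 is 2.89 Å long (bond order 0.06), C2-Br4 is 2.06 Å long (0.88).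

Where does the transition state lie? The transition state comes at 49% of the stretch of the path in which the bonds change. The blind forecast that the transition state would be central holds: judged by how far the bond changes have come at the transition state, 48% on average (under 40% early, over 60% late), the transition state is central; the per cent of the stretch says where it lies on the way, which is another measure.

Do the two bonds change together or one after the other? S9-C2 reaches half of its change at 55% of the stretch of the path in which the bonds change, and C2-Br4 reaches half of its change at 46% of that stretch. On the timing of the bonds, the blind forecast that the two bonds would change together along the path has the numbers leaning against it: they put C2-Br4 ahead, though not by enough on every measure for a firm call.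

How high is the transition state? The calculation gives a barrier in electronic energy above the complex of the two partners at ωB97M-V/def2-TZVP//B3LYP-D3(BJ)/ma-def2-SVP (with p functions on hydrogen) in a conductor-like polarizable continuum model of acetonitrile that comes to 19.5 kcal/mol. Beside it stands a barrier in electronic energy above the complex of the two partners at B3LYP-D3(BJ)/ma-def2-SVP (with p functions on hydrogen) in a conductor-like polarizable continuum model of acetonitrile that comes to 12.8 kcal/mol. The blind forecast of 17.0 kcal/mol for the barrier in electronic energy above the complex of the two partners at B3LYP-D3(BJ)/ma-def2-SVP (with p functions on hydrogen) in a conductor-like polarizable continuum model of acetonitrile came out 4.2 kcal/mol too high. For the profile as a whole, the blind forecast that the path would run in one stage holds: the path has a single stage.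

Beyond the saddle point, the bonds to read are again S9-C2 and C2-Br4. 95% into the stretch of the path in which the bonds change, the electronic energy at B3LYP-D3(BJ)/ma-def2-SVP (with p functions on hydrogen) in a conductor-like polarizable continuum model of acetonitrile stands at 1.3 kcal/mol above the complex of the two partners; S9-C2 is 1.95 Å long (bond order 0.87), C2-Br4 is 2.92 Å long (0.07). The point at 95% of that stretch is not the path's end: its energy stands 5.9 kcal/mol above the minimum at the product end of the path. In the calculation, the step has a reaction energy in electronic energy between the minima at the two ends of the path at B3LYP-D3(BJ)/ma-def2-SVP (with p functions on hydrogen) in a conductor-like polarizable continuum model of acetonitrile that comes to -4.6 kcal/mol. At this level, and between these minima, the step is more downhill than the forecaster's guess of near thermoneutral.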